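Let us start with what you can read off the drawing, before anything happens. Two ketenes meet here, so what sits on each of them? In one ketene, `C[C:6](C)=[C:4]=O`, C6 carries two methyl groups and is double-bonded to the central carbon C4, and C4 is in turn double-bonded to an oxygen that bears no label. In the other, `CCC(C)=[C:3]=[O:9]`, C3 is the central carbon and O9 is its oxygen. The neighbour of C3 on the far side from O9 is an unlabelled carbon that carries an ethyl group and a methyl group. So C4 and C3 each stand between two double bonds, one to carbon and one to oxygen.

Now look at the whole reaction as drawn: `C[C:6](C)=[C:4]=O.CCC(C)=[C:3]=[O:9]>>CC/C(C)=[C:3]1\[C:6](C)(C)[C:4](=O)[O:9]1`. Where has each atom gone? Take C6 to begin with: it keeps its two methyl groups and C4, and it has C3 as a new neighbour, which gives it four single bonds. Next take O9: it stays on C3 and is also bonded to C4. Walk along the chain from C3 to C6, on to C4, on to O9 and back to C3. The product, `CC/C(C)=[C:3]1/[O:9][C:4](=O)[C:6]1(C)C`, therefore holds a four-membered ring with one oxygen in it, a lactone. C3 keeps its double bond to the carbon with the ethyl and methyl groups, and that carbon stands outside the ring. C4 keeps its double bond to the unlabelled oxygen.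

How many bonds must form? Two, C6-C3 and C4-O9, and each of them links one ketene to the other. C6-C4 drops to a single bond, and C3-O9 drops to a single bond. How high is the pass that leads to this ring?

Each number in a solvent rests on single points at the gas-phase geometries, in electronic energy at B3LYP-D3(BJ)/def2-SVP, and is set against the gas phase; the barrier is counted from the complex of the two partners; up to 0.5 kcal/mol counts as about the same. For this step the calculation gives a barrier of 27.1 kcal/mol in the gas phase. With the conductor-like model, acetonitrile lowers the barrier by 4.4 kcal/mol; toluene lowers it by 2.3 kcal/mol. With SMD, acetonitrile lowers the barrier by 4.2 kcal/mol; toluene lowers it by 1.5 kcal/mol. For toluene SMD leaves the barrier 0.8 kcal/mol above the conductor-like model's, the larger of the two gaps between the models. By charge is meant the IAO charge. The labelled atoms are C3 and O9, the central carbon and the oxygen of the ethyl methyl ketene, together with C4 and C6, the central carbon and the dimethyl-substituted carbon of the other ketene; at them C6-C3 and C4-O9 form, and C6-C4 and C3-O9 each drop to a single bond. Signs aside, the labelled atoms bear 0.12 e more charge at the transition state than at the reactant end of the path. In every 100 steps computed alike whose labelled atoms bear over 0.10 e more charge, signs aside, at the transition state, acetonitrile in the conductor-like model lowers the barrier in 64, raises it in 16 and leaves it about the same in 20: this step belongs to the 64 with the lower barrier; in SMD acetonitrile lowers this step's barrier.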